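What actually happens when this chlorine-bearing nitrile oxide meets the aldehyde on the oxazole ring?

Let us start with what sits on the reacting atoms, in the reaction as drawn: `Cl[C:5]#[N+:1][O-:6].c1coc([CH:4]=[O:9])n1>>Cl[C:5]1=[N:1][O:6][C@H:4](c2ncco2)[O:9]1`. In the left-hand molecule, C5 carries a chlorine and is triple-bonded to N1, and N1 in turn carries O6. N1 bears a formal positive charge and O6 a formal negative one, which gives a short chain, C5, N1, O6, with the chlorine on its carbon end. In the other molecule, C4 is the aldehyde carbon. It carries one hydrogen, a double bond to O9 and the oxazole ring, joined through the ring carbon that stands between the ring nitrogen and the ring oxygen. That ring has five atoms, and as drawn none of its bonds changes.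

The step drawn here, read from left to right, is a 1,3-dipolar cycloaddition of a nitrile oxide to a carbonyl group.

Now read across the arrow. Two bonds form: C5-O9 and O6-C4. C4 and O9 stay bonded, and O9-C4 drops to a single bond. C5 and N1 stay bonded as well, drawn with a triple bond on the left and a double bond on the right. The atoms C5, N1, O6, C4 and O9 end up in a ring of five atoms, with the chlorine still on C5 and the oxazole still on C4.

With that in hand, we can walk along the path. What follows is electronic energy at B3LYP-D3(BJ)/def2-SVP in the gas phase wherever nothing else is named, with each barrier counted from the complex of the two partners. Charges are IAO charges and bond orders are Wiberg bond orders in the IAO basis. Along the path the bonds change in one stage. Watch C5-O9 and O6-C4 here: at 23% of the stretch of the path in which the bonds change the electronic energy at B3LYP-D3(BJ)/def2-SVP in the gas phase is 11.3 kcal/mol above the complex of the two partners, with C5-O9 at 2.11 Å (bond order 0.16), O6-C4 at 2.32 Å (0.16).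

Where does the transition state lie? The transition state lies at 36% of the stretch of the path in which the bonds change.

How high does it stand? The calculation finds a 12.9 kcal/mol barrier in electronic energy above the complex of the two partners at B3LYP-D3(BJ)/def2-SVP in the gas phase. Next to it stands a 14.0 kcal/mol barrier in electronic energy above the complex of the two partners at ωB97M-V/def2-TZVP//B3LYP-D3(BJ)/def2-SVP in the gas phase.

How far have the bond changes come there? Judged by how far the bond changes have come at the transition state, 28% on average (under 40% early, over 60% late), the transition state is early; the per cent of the stretch says where it lies on the way, which is another measure.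

Now look once more at C5-O9 and O6-C4: at 96% of the stretch of the path in which the bonds change the electronic energy at B3LYP-D3(BJ)/def2-SVP in the gas phase is 22.7 kcal/mol below the complex of the two partners, with C5-O9 at 1.39 Å (bond order 0.99), O6-C4 at 1.59 Å (0.83). At 96% of that stretch the path is not yet at its end: the energy there lies 6.0 kcal/mol above the minimum at the product end of the path. The calculation gives a reaction energy in electronic energy between the minima at the two ends of the path at B3LYP-D3(BJ)/def2-SVP in the gas phase that comes to -28.7 kcal/mol. With the geometries unchanged, a better level, ωB97M-V/def2-TZVP, gives this step a reaction energy of -39.9 kcal/mol.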